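The forecaster could see the two drawn structures, the list of bonds that change, and the level and medium of the calculation; it could see no energy, no length and no bond order. The reactant `N[C:2]12[N:6]=[CH:1][C:4]1(O)[CH:3]=[CH:8]2` is a bicycle of two fused four-membered rings that share the bond C4-C2. One ring holds C2, C4, C3 and C8, the other holds C2, N6, C1 and C4. C2 bears the amino group and C4 bears the hydroxyl group. In the product `N[c:2]1[n:6][cH:1][c:4](O)[cH:3][cH:8]1` the same six atoms make up a single six-membered ring. The bond C4-C2 breaks, and no new bond is drawn.

The forecaster reasoned that the opening would release a great deal of energy. From this it inferred that the transition state should look like the reactant, with the bridging bond expected to be stretched yet still in place. The forecaster thought that the parent hydrocarbon's opening would keep the barrier from vanishing. It reasoned that the two ends of the lengthening bond would take on radical or ionic character, and that the lone pairs of the amino and hydroxyl groups on exactly those atoms should steady that character. The forecaster also assumed that the ring nitrogen next to C2 would weaken the skeleton. The barrier was therefore expected to lie below that of the bare hydrocarbon.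

The geometry comes before the energies. The calculation gives C4-C2 measuring 1.59 Å at the reactant end of the path and C4-C2 measuring 1.91 Å at the transition state. On this length, the forecast of 2.05 Å for C4-C2 came out 0.14 Å too long, which counts as a hit.

The next question is how much of the bond remains at the saddle point. For what comes now, the charges are IAO charges and the bond orders are of Wiberg's kind, in the IAO basis, at B3LYP-D3(BJ)/def2-SVP. The calculation gives a C4-C2 bond order of 0.50 at the transition state, and C4-C2 stands at 45% of its change in bond order. The two double bonds of the small rings appear with a C3-C8 bond order of 1.78 and a C1-N6 bond order of 1.78. The four ring bonds that start from the bridgeheads can be taken in pairs. At C4 the calculation finds a C4-C3 bond order of 1.09 and a C4-C1 bond order of 1.05. At C2 it finds a C2-C8 bond order of 1.02 and a C2-N6 bond order of 1.00. As for the course of the path, the path has a single stage. On the position of the saddle point along that path, the blind forecast that the transition state would be early does not hold: the transition state is central.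

The energies remain. For these, the level is M06-2X/def2-TZVP//B3LYP-D3(BJ)/def2-SVP in the gas phase and the energies are given in electronic energy, unless something else is named; a barrier is counted from the minimum at the reactant end of the path. The calculation gives a -82.9 kcal/mol reaction energy in electronic energy between the minima at the two ends of the path at M06-2X/def2-TZVP//B3LYP-D3(BJ)/def2-SVP in the gas phase. The climb to the saddle point comes out as a barrier of 14.1 kcal/mol in electronic energy above the minimum at the reactant end of the path at M06-2X/def2-TZVP//B3LYP-D3(BJ)/def2-SVP in the gas phase. On this height, the blind forecast of 19.0 kcal/mol for the barrier in electronic energy above the minimum at the reactant end of the path at M06-2X/def2-TZVP//B3LYP-D3(BJ)/def2-SVP in the gas phase came out 4.9 kcal/mol too high.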